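`CC(C)(C)O[C:8]1=[CH:7][C:6](=O)[C@@H:1]1C#N`

Start from the drawing, with the groups on and next to the reacting atoms: C8 bears a tert-butoxy group through its oxygen, C1 bears a cyano group and one hydrogen, C6 is a carbonyl carbon, and C7, between C6 and C8, bears one hydrogen. The step as drawn: `CC(C)(C)O[C:8]1=[CH:7][C:6](=O)[C@@H:1]1C#N>>CC(C)(C)O/[C:8]([CH:7]=[C:6]=O)=[CH:1]\C#N`. As drawn, from left to right, this step is an electrocyclic ring opening of a cyclobutenone to a vinylketene.

Reactant now. Its ring has four atoms, C8, C7, C6 and C1 in sequence, and C1 closes back onto C8. The one double bond between ring atoms is C7-C8, and the carbonyl oxygen on C6 stands outside the ring. C1 is the saturated ring atom and a stereocentre, with the carbonyl carbon on one side and the carbon with the tert-butoxy group on the other.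

Now the bonds. C6-C1 breaks, and that opens the ring. C6-C7 rises to a double bond. C8-C1 rises to a double bond. C7-C8 drops to a single bond. No bond forms between atoms that were apart in the reactant. The carbon-oxygen double bond at C6 stays, and the tert-butoxy and cyano groups stay on their carbons.

What is new in `CC(C)(C)O/[C:8]([CH:7]=[C:6]=O)=[CH:1]\C#N` is an open chain with a ketene end: C6 now bears just its oxygen and C7, each through a double bond. C1 is now a doubly bonded carbon with its hydrogen and cyano group, no longer a stereocentre, and the new C8-C1 double bond is drawn with the cyano group cis to the tert-butoxy group.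

Barriers from the minimum at the reactant end of the path, in electronic energy, in the gas phase, on geometries optimised at B3LYP-D3(BJ)/def2-SVP. This step's barrier is 16.5 kcal/mol at B3LYP-D3(BJ)/def2-SVP and 15.3 kcal/mol at B3LYP-D3(BJ)/def2-TZVP: it moves by -1.2 kcal/mol. In its class, 95 steps computed alike, the same change comes to -1.4 kcal/mol in the median and to between -1.9 kcal/mol and -1.1 kcal/mol in eight of ten: this step lies inside that span. A next step of this class computed alike: its barrier at B3LYP-D3(BJ)/def2-SVP plus the class's median, give or take 0.5 kcal/mol, is what to expect at B3LYP-D3(BJ)/def2-TZVP: it held in eight of ten or more of these steps. For this step too the sum came within the allowance: 15.1 kcal/mol, 0.2 kcal/mol from its barrier at B3LYP-D3(BJ)/def2-TZVP; with nothing added the two barriers lie 1.2 kcal/mol apart; this step is itself among the 95 steps counted.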